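Look at what is drawn on the board, and begin with the groups on the atoms that will react. `CC(=O)[CH:1]=[N+:7]=[N-:4]` has an acetyl group on C1, and C1 is the carbon end of the chain C1, N7, N4, with N4 as the terminal nitrogen. `c1coc([C:6]#[CH:5])n1` is an alkyne with two different ends: C5 carries only a hydrogen, and C6 carries the oxazole ring. What can these two molecules do? Each end of the chain must find one alkyne carbon, and that can happen in two ways.

C1 can meet C5 while N4 meets C6: `CC(=O)[CH:1]=[N+:7]=[N-:4].c1coc([C:6]#[CH:5])n1>>CC(=O)[C@@H:1]1[N:7]=[N:4][C:6](c2ncco2)=[CH:5]1`. The ring-bearing carbon then sits on nitrogen, and this path goes by the name substituted carbon at nitrogen. Or C1 can meet C6 while N4 meets C5: `CC(=O)[CH:1]=[N+:7]=[N-:4].c1coc([C:6]#[CH:5])n1>>CC(=O)[C@H:1]1[N:7]=[N:4][CH:5]=[C:6]1c1ncco1`. This one is the substituted carbon at carbon path. Two bonds form in each case, and each product has a ring of five atoms. As drawn, C1-N7 drops to a single bond and C5-C6 drops from a triple to a double bond on both paths.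

What would you expect from the structures alone? The forecaster reasoned that C1 would stay the nucleophilic end of the dipole even with the acetyl group on it. It reasoned that the oxazolyl ring would act as a mildly electron-withdrawing group and that the acceptor orbital would have its larger lobe on C5. The pairing of C1 with C5 and N4 with C6 should then be the electronically preferred one. The forecaster argued that the other path would bring the substituents of C1 and C6 onto the same forming bond. The forecaster expected that the substituted carbon at nitrogen path would have the lower barrier.

Unless something else is named, an energy here is an electronic energy at ωB97M-V/def2-TZVP on geometries from B3LYP-D3(BJ)/def2-SVP in the gas phase, and a barrier is counted from the separated molecules. On the two barriers: the blind forecast that the substituted carbon at nitrogen path would have the lower barrier does not hold: the barrier in electronic energy above the separated molecules at ωB97M-V/def2-TZVP//B3LYP-D3(BJ)/def2-SVP in the gas phase on the substituted carbon at nitrogen path, 16.4 kcal/mol, and that on the substituted carbon at carbon path, 16.6 kcal/mol, are about the same.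

Now follow each path to its transition state. The reacting atoms form a ring of five atoms on both paths, and both transition states are s-trans: the carbonyl oxygen lies on the side of its bond to C1 away from the double bond C1-N7. Bond orders are Wiberg bond orders in the IAO basis and charges are IAO charges, at B3LYP-D3(BJ)/def2-SVP. How far has each new bond come? For the pair C1-C5 and N4-C6, C1-C5 stands at 33% of its change in bond order at the transition state of the substituted carbon at nitrogen path, and N4-C6 stands at 22% of its change in bond order. For the pair C1-C6 and N4-C5, C1-C6 stands at 29% of its change in bond order at the transition state of the substituted carbon at carbon path, and N4-C5 stands at 27% of its change in bond order. Where do these saddle points sit on their paths? The transition state is early in both paths.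

So what is the verdict on the fork? The barrier in electronic energy above the separated molecules at ωB97M-V/def2-TZVP//B3LYP-D3(BJ)/def2-SVP in the gas phase of the substituted carbon at carbon path and that of the substituted carbon at nitrogen path lie 0.2 kcal/mol apart, which counts as about the same. The substituted carbon at nitrogen path and the substituted carbon at carbon path lie too close to name a winner.

What do the charges at the saddle points show you? The two paths are about the same in the charge on C1 and the charge on N4, all at the transition state. The alkyne carbons are the atoms to read next. The optimised structures show a charge of -0.19 e on C5 at the transition state of the substituted carbon at nitrogen path and a charge of -0.09 e on C6. Across the fork, the same two atoms show a charge of -0.21 e on C5 at the transition state of the substituted carbon at carbon path and a charge of -0.08 e on C6.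

And the products? In one ring C5 stands between C1 and C6, and in the other C1 and C6 are neighbours. For these two rings, the reaction energy in electronic energy between the separate, relaxed molecules of the two sides at ωB97M-V/def2-TZVP//B3LYP-D3(BJ)/def2-SVP in the gas phase on the substituted carbon at carbon path, -53.2 kcal/mol, is lower than that on the substituted carbon at nitrogen path, -51.4 kcal/mol.

A final look at the barriers, at the level used for the geometries: the barrier in electronic energy above the separated molecules at B3LYP-D3(BJ)/def2-SVP in the gas phase on the substituted carbon at nitrogen path, 13.2 kcal/mol, and that on the substituted carbon at carbon path, 12.8 kcal/mol, are about the same.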